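Notes to self on a fragmentation step. What the forecaster could see: the drawn structures, the list of bonds that change, and the method and medium. What it could not see: any number from the calculation.

The step is `[H]/N=[CH:8]\[CH2:1][CH:6](O)[CH:3]=O>>O[CH:6]=[CH2:1].[H]/N=[CH:8]\[CH:3]=O`. The reactant `[H]/N=[CH:8]\[CH2:1][CH:6](O)[CH:3]=O` carries the imine carbon C8 on the methylene carbon C1, which is bonded to C6. C6 bears the hydroxy group and the aldehyde carbon C3. In the products, C3 sits on C8 in `[H]/N=[CH:8]\[CH:3]=O`, and C1 and C6 are left as the enol `O[CH:6]=[CH2:1]`. Read off the drawings: C3-C8 forms, C6-C3 breaks, C1-C8 breaks, and C6-C1 rises to a double bond. The reacting atoms C8, C1, C6 and C3 make a ring of four atoms at the transition state.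

Now the forecast, in brief. The forecaster reasoned that a four-centre shift of a carbonyl carbon should be electronically unfavourable. It argued that two sigma bonds to carbon would have to loosen while one new sigma bond and one pi bond come in return. The forecaster thought the hydroxy lone pair on C6 could feed the developing double bond and ease things somewhat. It reasoned that the imine nitrogen and the aldehyde carbonyl might likewise take up some charge. Even with these helpers the forecaster expected a very high barrier, of the kind it assumed for forbidden four-centre shifts. On the look of the saddle point, the forecaster argued that a sigma bond is traded for a pi bond plus conjugation, so that the products should lie above the reactant. From that it inferred that the transition state would be late, with both breaking bonds expected to be well extended. The forecaster expected C1-C8 to be the shorter of the two breaking bonds, since it thought the neighbouring imine would stabilise it. It reasoned that the push of the hydroxy group should stretch C6-C3 further.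

The saddle point and the energies are the RGD1 data set's: electronic energies at B3LYP-D3/TZVP in the gas phase, each side as the set optimised it, each molecule on its own. The set assigned the saddle point to this reaction with a trained classifier and reports no path followed from it at a DFT level. Bond orders (Wiberg, IAO basis) and IAO charges are ours, at B3LYP-D3(BJ)/def2-SVP on the set's geometries.

Geometry comes before energies in these notes. The optimised saddle point has C6-C3 at 1.71 Å at the transition state. For this bond, the forecast of 2.30 Å for C6-C3 came out 0.59 Å too long. The other breaking bond appears as C1-C8 at 2.12 Å. The forecast of 2.15 Å for C1-C8 came out 0.03 Å too long, which counts as a hit. Setting the two side by side: C6-C3 at the transition state, 1.71 Å, is shorter than C1-C8, 2.12 Å. The forecast that C1-C8 would be the shorter breaking bond does not hold. The forming bond shows up as C3-C8 at 1.81 Å at the transition state.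

Bond orders next. The analysis has C6-C3 with a bond order of 0.65 and C1-C8 with a bond order of 0.31. For the bond between the two enol carbons I note C6-C1 with a bond order of 1.14. As shares of each bond's change: C6-C3 has made 33% of its change in bond order, and C1-C8 has made 70% of its change in bond order. For the new bond, C3-C8 has made 56% of its change in bond order. Worth keeping in mind: at the transition state, C1-C8 is further along than C6-C3. On average the three forming and breaking bonds stand at 53% of their change in bond order at the transition state. Where that places the saddle point: the blind forecast that the transition state would be late does not hold: this is a central transition state.

Energies to close. The products come out with a reaction energy of 26.3 kcal/mol. For the way back there is a reverse barrier of 57.3 kcal/mol above the separate products. In the forward direction the calculation finds an 83.6 kcal/mol barrier above the reactant. On that height, the blind forecast of 60.0 kcal/mol for the barrier came out 23.6 kcal/mol too low.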